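The question: how high is the barrier of the step `CC(C)/[CH:4]=[S+:3]/[O-:6].C[C:7](C=O)=[CH2:8]>>CC(C)[C@@H:4]1[S:3][O:6][CH2:8][C@@:7]1(C)C=O`, and what does that number depend on?

Two bonds have to be made, C4-C7 and O6-C8, and no bond breaks outright. C4-S3 drops to a single bond, and C7-C8 drops to a single bond. On the left, C4 carries the isopropyl group and one hydrogen, S3 a formal positive charge and O6 a formal negative one. In the other partner, C7 bears a methyl group and the formyl group, and C8 is a methylene end. On the right these charges are gone: C4, S3, O6, C8 and C7 make up a ring of five atoms, and C7 now holds four carbon neighbours. As drawn, from left to right, this step is a 1,3-dipolar cycloaddition of a sulfine (a thiocarbonyl oxide) to an alkene. The saddle point treated here is the exo one, with the formyl C=O s-trans to the reacting C7-C8 double bond.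

Three things are open. How high does that saddle point lie? From which starting point is the height counted, the separated molecules or the complex they form? And how far does the number move when the same structures are taken to other levels of theory?

For the answer, one convention applies: unless something else is named, an energy here is an electronic energy at ωB97M-V/def2-TZVP on geometries from B3LYP-D3(BJ)/def2-SVP in the gas phase, and a barrier is counted from the separated molecules. On that footing the calculation gives a barrier of 17.3 kcal/mol in electronic energy above the separated molecules at ωB97M-V/def2-TZVP//B3LYP-D3(BJ)/def2-SVP in the gas phase.

The same saddle point also carries a barrier of 22.1 kcal/mol in electronic energy above the complex of the two partners at ωB97M-V/def2-TZVP//B3LYP-D3(BJ)/def2-SVP in the gas phase. How far apart do the two zeros lie on the level that supplied the geometries? Counted from the complex of the two partners the barrier in electronic energy at B3LYP-D3(BJ)/def2-SVP in the gas phase is 8.5 kcal/mol higher than counted from the separated molecules. The depth of the complex is no sharp number here: in a double-zeta basis close partners borrow each other's basis functions, and that lowers both the complex and the transition state by a few kcal/mol against the separated molecules.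

Next comes the level of theory. The structures stay fixed, and only the energy evaluated on them changes. Keeping the structures of the saddle point and of the minima on both sides as B3LYP-D3(BJ)/def2-SVP gave them, the barrier in electronic energy above the separated molecules in the gas phase is 4.7 kcal/mol at B3LYP-D3(BJ)/def2-SVP, 9.9 kcal/mol at M06-2X/6-311+G(d,p), 10.0 kcal/mol at ωB97X-D/def2-SVP and 17.3 kcal/mol at ωB97M-V/def2-TZVP. Two of these levels can now be set beside the one that supplied the geometries. Set against B3LYP-D3(BJ)/def2-SVP, M06-2X/6-311+G(d,p)//B3LYP-D3(BJ)/def2-SVP raises the barrier, counted from the separated molecules, by 5.3 kcal/mol, both in electronic energy in the gas phase. In the same comparison, set against B3LYP-D3(BJ)/def2-SVP, ωB97X-D/def2-SVP//B3LYP-D3(BJ)/def2-SVP raises the barrier, counted from the separated molecules, by 5.4 kcal/mol, both in electronic energy in the gas phase.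

What remains is where the step leads, the closed ring on the right. The step has a -25.5 kcal/mol reaction energy in electronic energy between the minima at the two ends of the path at B3LYP-D3(BJ)/def2-SVP in the gas phase. The calculation also gives a -21.7 kcal/mol reaction energy in electronic energy between the minima at the two ends of the path at ωB97M-V/def2-TZVP//B3LYP-D3(BJ)/def2-SVP in the gas phase.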